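`Fc1ccc([C@H:9]2[CH:8]=[CH:5][S:6]2)cc1>>Fc1ccc(/[CH:9]=[CH:8]/[CH:5]=[S:6])cc1`

`C1COC([C@H:9]2[CH:8]=[CH:5][S:6]2)O1>>C1COC(/[CH:9]=[CH:8]/[CH:5]=[S:6])O1`

Each of the two reactions drawn here, read from left to right, is a four-electron ring opening of a 2H-thiete.

What stays the same in both reactions is the core: a four-membered ring of S6, C5, C8 and C9, with a double bond between C5 and C8 and with S6 singly bonded to C5 and to C9. C9 is the saturated ring carbon; it is a stereocentre and bears one hydrogen and one substituent. In both reactions the S6-C9 bond breaks, and no new bond forms between atoms that were apart. The ring opens to a chain. In the same step, as drawn, S6-C5 rises to a double bond, C8-C9 rises to a double bond, and C5-C8 drops to a single bond. The one group that is changed is the substituent on C9. The 4-fluorophenyl member carries there a benzene ring with fluorine at the position opposite C9. The 1,3-dioxolan-2-yl member carries a saturated five-membered ring with two oxygen atoms, joined to C9 through the carbon between them. In each case the group stands directly on an end of the bond that breaks. The products are open-chain thioaldehydes: S6 is doubly bonded to C5 at one end of the chain, the changed group stands on C9 at the other, and the C8-C9 double bond is drawn trans.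

Each structure is optimised at B3LYP-D3(BJ)/def2-SVP, and the harmonic frequencies are computed on it at the same level; a gap is called only where it is larger than 1.0 kcal/mol; all barriers here come from one level, B3LYP-D3(BJ)/def2-SVP, in the gas phase; the two barriers have one kind of zero: the reactant at its lowest located minimum; the free energies are for 298.15 K, each molecule taken as an ideal gas at 1 atm.

In electronic energy the calculation gives 14.0 kcal/mol for the 4-fluorophenyl member and 22.8 kcal/mol for the 1,3-dioxolan-2-yl member: the two lie 8.8 kcal/mol apart, and the 4-fluorophenyl member has the lower barrier.

The 4-fluorophenyl member comes to a barrier of 13.5 kcal/mol in free energy, the 1,3-dioxolan-2-yl member to one of 21.3 kcal/mol: the two lie 7.8 kcal/mol apart, and the 4-fluorophenyl member has the lower barrier.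

The barriers move by -0.5 kcal/mol for the 4-fluorophenyl member and by -1.5 kcal/mol for the 1,3-dioxolan-2-yl member between electronic energy and free energy: the gap (the 1,3-dioxolan-2-yl member's barrier less the 4-fluorophenyl member's) goes from +8.8 kcal/mol to +7.8 kcal/mol and so moves by 1.0 kcal/mol.

Over 54 counted pairs, made of 45 reactions of this class, the same change of the kind of energy moves a barrier by 0.9 kcal/mol in the median and a pair's gap by 0.2 kcal/mol, sizes without sign; eight of ten gaps move by 0.5 kcal/mol or less; among the 37 pairs with a called gap in electronic energy the order is the same in free energy for 35, the other way round for none and too close to call for 2; this pair is among those counted.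

As for a further pair of this class, the gap in free energy is usually found within 0.5 kcal/mol of the gap in electronic energy; against a gap's 0.2 kcal/mol, a barrier's own median move is 0.9 kcal/mol: twice as much or more; the 0.5 kcal/mol comes from the spread of the gaps' moves and holds nothing of the error of the harmonic treatment.

Worked on this pair: a move of 1.0 kcal/mol, beyond the 0.5 kcal/mol that eight of ten keep; and the order stands: the lower barrier is the 4-fluorophenyl member's in electronic energy and in free energy.

How often such an estimate holds was counted on some computed cases of the class; for further cases it may hold less often.

Outside that comparison, on the same geometries, the more reliable ωB97M-V/def2-TZVP gives electronic barriers of 21.6 kcal/mol for the 4-fluorophenyl member and 28.7 kcal/mol for the 1,3-dioxolan-2-yl member.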